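Take the ester `C[C:3](=[O:4])[O:1][C@:6](C)(c1ccc([N+](=O)[O-])cc1)[CH3:9]`. Its C6 is a tertiary carbon: it carries the ester oxygen O1, a methyl group, the methyl carbon C9 and a benzene ring with a nitro group para to C6. On the other side of O1 stands the acetyl carbon C3, with its carbonyl oxygen O4 and a methyl group of its own. H9 is one of the hydrogens on C9.

The full drawing runs `C[C:3](=[O:4])[O:1][C@:6](C)(c1ccc([N+](=O)[O-])cc1)[CH3:9]>>C[C:3]([OH:4])=[O:1].C[C:6](c1ccc([N+](=O)[O-])cc1)=[CH2:9]`. Reading across, H9-C9 breaks, H9-O4 forms and C6-O1 breaks. C9-C6 rises to a double bond, O1-C3 rises to a double bond, and C3-O4 drops to a single bond. As drawn, from left to right, this step is an ester pyrolysis (syn elimination of an acid from a carboxylic or carbonic ester). At the transition state the reacting atoms form a ring of six atoms.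

A chemist planning around this step wants one figure for the climb, yet one saddle point can carry several correct figures. How high is the saddle point above the ester? And when that height is quoted, how far does the figure move with the method used for the energy?

Here the level is ωB97M-V/def2-TZVP//B3LYP-D3(BJ)/def2-SVP in the gas phase, energies are told in electronic energy and a barrier is measured from the reactant at its lowest located minimum, save where something else is named. In the calculation the step has a barrier of 46.0 kcal/mol above the reactant at its lowest located minimum, in electronic energy at ωB97M-V/def2-TZVP//B3LYP-D3(BJ)/def2-SVP in the gas phase.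

Now keep the structures and change only the method used for the energy. Level after level on the same structures (the saddle point and the minima on both sides, from B3LYP-D3(BJ)/def2-SVP), the barrier in electronic energy above the reactant at its lowest located minimum in the gas phase reads 39.6 kcal/mol at B3LYP-D3(BJ)/def2-SVP, 41.7 kcal/mol at B3LYP/6-31G(d), 41.8 kcal/mol at B3LYP-D3(BJ)/6-31G(d), 44.2 kcal/mol at ωB97X-D/6-311+G(d,p) and 46.0 kcal/mol at ωB97M-V/def2-TZVP.

The level that supplied the geometries is the yardstick for the next comparison. Set against B3LYP-D3(BJ)/def2-SVP, B3LYP/6-31G(d)//B3LYP-D3(BJ)/def2-SVP raises the barrier, counted from the reactant at its lowest located minimum, by 2.1 kcal/mol; both barriers are in electronic energy in the gas phase. Likewise, set against B3LYP-D3(BJ)/def2-SVP, B3LYP-D3(BJ)/6-31G(d)//B3LYP-D3(BJ)/def2-SVP raises the barrier, counted from the reactant at its lowest located minimum, by 2.2 kcal/mol; both barriers are in electronic energy in the gas phase. The third comparison runs the same way: set against B3LYP-D3(BJ)/def2-SVP, ωB97X-D/6-311+G(d,p)//B3LYP-D3(BJ)/def2-SVP raises the barrier, counted from the reactant at its lowest located minimum, by 4.6 kcal/mol; both barriers are in electronic energy in the gas phase.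

How much does a solvent around the molecule change the climb? Four settings give the answer, two solvents with two models each. Going from the gas phase to a conductor-like polarizable continuum model of toluene at B3LYP-D3(BJ)/def2-SVP, in electronic energy, moves the barrier, counted from the reactant at its lowest located minimum, by 0.4 kcal/mol: the two values count as about the same. Next, going from the gas phase to the SMD (solvation model based on density) continuum model of toluene at B3LYP-D3(BJ)/def2-SVP, in electronic energy, moves the barrier, counted from the reactant at its lowest located minimum, by 0.2 kcal/mol: the two values count as about the same. With the other solvent, going from the gas phase to a conductor-like polarizable continuum model of acetonitrile at B3LYP-D3(BJ)/def2-SVP, in electronic energy, moves the barrier, counted from the reactant at its lowest located minimum, by 0.6 kcal/mol: the two values count as about the same. Finally, going from the gas phase to the SMD (solvation model based on density) continuum model of acetonitrile at B3LYP-D3(BJ)/def2-SVP, in electronic energy, moves the barrier, counted from the reactant at its lowest located minimum, by 0.4 kcal/mol: the two values count as about the same.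

Where does the step lead once the saddle point is passed? The step has a reaction energy of 7.7 kcal/mol between the minima at the two ends of the path, in electronic energy at B3LYP-D3(BJ)/def2-SVP in the gas phase. The path shows a reaction energy of 9.3 kcal/mol between the minima at the two ends of the path, in electronic energy at ωB97M-V/def2-TZVP//B3LYP-D3(BJ)/def2-SVP in the gas phase.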